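Start with what sits on the reacting atoms. In `C/[CH:9]=[N+:5](/C)[O-:4]` the carbon C9 carries a methyl group and one hydrogen, N5 carries a methyl group and the formal positive charge, and O4 carries the formal negative charge. In `C/[CH:1]=[N:6]/C` the carbon C1 carries a methyl group and one hydrogen, and N6 carries a methyl group. So C9, N5, C1 and N6 each bear one methyl group, while O4 bears nothing at all.

Put the two partners together and the drawing reads `C/[CH:9]=[N+:5](/C)[O-:4].C/[CH:1]=[N:6]/C>>C[C@@H:9]1[N:5](C)[O:4][N:6](C)[C@@H:1]1C`. The product has a five-membered ring. In this step C9-C1 forms and O4-N6 forms, while C9-N5 and C1-N6 each drop to a single bond. The step drawn here, read from left to right, is a 1,3-dipolar cycloaddition of a nitrone to an imine. This way round is computed here as a rival to the other one; whether partners of these two kinds take it in an experiment is not said here. The transition state on this path has the exo shape.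

When I plan a reaction, I ask for one figure for the climb. How high is the pass between these two partners and that ring? And when somebody quotes the height of this one pass, which kind of energy is behind the figure, and how much does the choice move it?

For the figures here, the level is ωB97M-V/def2-TZVP//B3LYP-D3(BJ)/def2-SVP in the gas phase and the energies are given in electronic energy, unless something else is named; a barrier is counted from the separated molecules. The saddle point stands at a 32.4 kcal/mol barrier in electronic energy above the separated molecules at ωB97M-V/def2-TZVP//B3LYP-D3(BJ)/def2-SVP in the gas phase. Next in line comes a 34.5 kcal/mol barrier in electronic energy with zero-point energy above the separated molecules at ωB97M-V/def2-TZVP//B3LYP-D3(BJ)/def2-SVP in the gas phase. The following entry is a 33.4 kcal/mol barrier in enthalpy above the separated molecules at ωB97M-V/def2-TZVP//B3LYP-D3(BJ)/def2-SVP in the gas phase. Now for the figure a planner tends to ask about: the calculation reports a 47.8 kcal/mol barrier in free energy (harmonic, 1 atm) above the separated molecules at ωB97M-V/def2-TZVP//B3LYP-D3(BJ)/def2-SVP in the gas phase. A different handling of the low modes brings a 48.0 kcal/mol barrier in free energy (low modes after Grimme, 1 atm) above the separated molecules at ωB97M-V/def2-TZVP//B3LYP-D3(BJ)/def2-SVP in the gas phase.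

One choice remains. The standard state of a free energy for dissolved molecules is the fixed concentration at which each molecule is taken to stand when its free energy is counted. On that footing the harmonic treatment gives a 45.9 kcal/mol barrier in free energy (harmonic, 1 M) above the separated molecules at ωB97M-V/def2-TZVP//B3LYP-D3(BJ)/def2-SVP in the gas phase. The Grimme treatment on the same footing gives a 46.1 kcal/mol barrier in free energy (low modes after Grimme, 1 M) above the separated molecules at ωB97M-V/def2-TZVP//B3LYP-D3(BJ)/def2-SVP in the gas phase.

Where does the step lead, once the ring has closed? The step has a reaction energy of 15.3 kcal/mol in electronic energy between the minima at the two ends of the path at B3LYP-D3(BJ)/def2-SVP in the gas phase. It also has a reaction energy of 9.7 kcal/mol in electronic energy between the minima at the two ends of the path at ωB97M-V/def2-TZVP//B3LYP-D3(BJ)/def2-SVP in the gas phase.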